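Look first at what hangs on the four carbons that will react. The diene `[CH2:2]=[CH:5]/[CH:1]=[CH:4]/F` is the same in every member. C4 at one end carries a fluorine, C2 at the other end is a plain methylene, and C1 and C5 stand between them. The other partner, shown here in its bromo form as `[CH2:7]=[C:9](Br)C(=O)OC`, has a plain methylene at C7. Its C9 carries the ester group and one further group, and that further group is the only thing that changes: bromine in the bromo member, a hydroxymethyl group in the hydroxymethyl member, chlorine in the chloro member and fluorine in the fluoro member. Three members therefore put a halogen straight on C9. In the hydroxymethyl member a carbon sits on C9, and the oxygen stands one atom further out.

Every member makes the same two new bonds, C2-C7 and C4-C9, and the reacting atoms form a ring of six atoms. The bromo case is drawn in full as `F/[CH:4]=[CH:1]/[CH:5]=[CH2:2].COC(=O)[C:9](Br)=[CH2:7]>>COC(=O)[C@:9]1(Br)[C@@H:4](F)[CH:1]=[CH:5][CH2:2][CH2:7]1`. C5-C1 rises to a double bond. C1-C4 drops to a single bond, C2-C5 drops to a single bond, and C7-C9 drops to a single bond. C4 and C9 end up joined, so the fluorine on C4 and the varied group on C9 sit on neighbouring ring carbons.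

The forecaster reasoned that two things would govern the barrier: how strongly the group on C9 would lower the acceptor level of the dienophile, and how hard it would push back against the fluorine on C4. The forecaster judged that chlorine would be the best compromise, because it should withdraw electron density and stay compact beside that fluorine. Bromine should do the same electronic job, but the forecaster argued that its size would put it just above chlorine. The fluoro member was expected to have a higher barrier again, because the lone pairs of its fluorine would push back against the double bond and face the fluorine on C4. The forecaster reasoned that the hydroxymethyl member would have the highest barrier, because that group would be a weak donor that adds size at C9.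

Before any energy, a word on the footing: the level is ωB97M-V/def2-TZVP//B3LYP-D3(BJ)/def2-SVP in the gas phase and the energies are given in electronic energy, unless something else is named; a barrier is counted from the separated molecules.

The blind forecast that the barriers would rise in the order the chloro member, the bromo member, the fluoro member and the hydroxymethyl member does not hold: in rising order of the barrier in electronic energy above the separated molecules at ωB97M-V/def2-TZVP//B3LYP-D3(BJ)/def2-SVP in the gas phase: the bromo member, 16.4 kcal/mol, and the chloro member, 16.9 kcal/mol, and the hydroxymethyl member, 17.0 kcal/mol, about the same; the fluoro member, 18.7 kcal/mol. Those values cover a range of 2.3 kcal/mol between the lowest and the highest value of the barrier in electronic energy above the separated molecules at ωB97M-V/def2-TZVP//B3LYP-D3(BJ)/def2-SVP in the gas phase in the series.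

How much energy does each ring closure give back? Ring closure in the first case comes with a reaction energy of -48.9 kcal/mol in electronic energy between the separate, relaxed molecules of the two sides at ωB97M-V/def2-TZVP//B3LYP-D3(BJ)/def2-SVP in the gas phase for the bromo member. Next to that stands a reaction energy of -48.4 kcal/mol in electronic energy between the separate, relaxed molecules of the two sides at ωB97M-V/def2-TZVP//B3LYP-D3(BJ)/def2-SVP in the gas phase for the chloro member. Then comes a reaction energy of -48.2 kcal/mol in electronic energy between the separate, relaxed molecules of the two sides at ωB97M-V/def2-TZVP//B3LYP-D3(BJ)/def2-SVP in the gas phase for the hydroxymethyl member. The remaining addition has a reaction energy of -47.6 kcal/mol in electronic energy between the separate, relaxed molecules of the two sides at ωB97M-V/def2-TZVP//B3LYP-D3(BJ)/def2-SVP in the gas phase for the fluoro member.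

Now the two new bonds at the transition state, and how far each has come. For these and for the charges, bond orders are Wiberg bond orders in the IAO basis and charges are IAO charges, at B3LYP-D3(BJ)/def2-SVP. The transition state is early in all four members. C2-C7 has made 48% of its change in bond order at the transition state of the bromo member, while C4-C9 has made 20% of its change in bond order. Next, C2-C7 has made 48% of its change in bond order at the transition state of the chloro member, while C4-C9 has made 21% of its change in bond order. Then, C2-C7 has made 43% of its change in bond order at the transition state of the hydroxymethyl member, while C4-C9 has made 23% of its change in bond order. In the remaining addition, C2-C7 has made 46% of its change in bond order at the transition state of the fluoro member, while C4-C9 has made 23% of its change in bond order.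

Last come the two carbons of the alkene partner, starting with the one that bears the varied group. In rising order of the charge on C9 at the transition state: the bromo member, -0.15 e; the chloro member, -0.09 e, and the hydroxymethyl member, -0.09 e, about the same; the fluoro member, 0.21 e. Its methylene neighbour comes next. In rising order of the charge on C7 at the transition state: the fluoro member, -0.28 e; the bromo member, -0.24 e, and the chloro member, -0.24 e, and the hydroxymethyl member, -0.23 e, about the same.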